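The forecaster had before it only the two drawn structures, `C/[C:6](=[N:1]\N)[C:7](=[O:9])[OH:2]` and `C[C:6]([N:1](N)[OH:2])=[C:7]=[O:9]`, the list of bonds that change, and the method to be used; no length, bond order or energy from the calculation was available to it. What the drawings themselves show is plain enough. The hydroxyl oxygen O2 leaves the carboxyl carbon C7 and ends up on the hydrazone nitrogen N1. C7-O2 breaks and O2-N1 forms. The hydrogen stays on O2 throughout, so the group moves as a whole. The atoms C7, C6, N1 and O2 make up a ring of four atoms at the transition state. C6-N1 drops to a single bond, and C7-C6 rises to a double bond, which leaves C7 doubly bonded on both sides in the product.

From this the forecaster reasoned that a shift of a single bond across four centres should meet an unfavourable orbital arrangement. It reasoned further that C6 would have to hold the leaving and the arriving contact close to each other while C7 would be changing toward a linear arrangement. The forecaster judged the product to be poor in energy, since in its view a sturdy carbon-oxygen bond of the acid would be given up for a weak nitrogen-oxygen bond. The forecaster thought that the methyl group on C6 and the amino group on N1 could help only slightly. It therefore expected a costly step with a late transition state. In that transition state the forecaster pictured both changing bonds as stretched beyond ordinary single-bond lengths, and it expected the old one to be largely gone and the new one largely made.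

The geometry comes first. At the ends of the path the calculation gives C7-O2 measuring 1.35 Å at the reactant end of the path and O2-N1 measuring 1.45 Å at the product end of the path. At the saddle point it finds lengths of 1.81 Å for O2-N1 and 1.84 Å for C7-O2 at the transition state. A convention is needed for the bonding: by bond order is meant the Wiberg bond order in the IAO basis, by charge the IAO charge, at B3LYP-D3(BJ)/def2-SVP. On that scale the calculation gives a bond order of 0.55 for O2-N1 at the transition state and a bond order of 0.41 for C7-O2. For the pair as a whole, the two forming and breaking bonds have made 62% of their change in bond order on average. The skeleton of the ring shows a bond order of 0.99 for C6-N1 and a bond order of 1.52 for C7-C6. As to the course of the rearrangement, the path has a single stage.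

The energies need a convention as well: unless something else is named, an energy here is an electronic energy at M06-2X/def2-TZVP on geometries from B3LYP-D3(BJ)/def2-SVP in the gas phase, and a barrier is counted from the minimum at the reactant end of the path. The calculation gives an 88.6 kcal/mol barrier in electronic energy above the minimum at the reactant end of the path at M06-2X/def2-TZVP//B3LYP-D3(BJ)/def2-SVP in the gas phase. Across the whole step it gives a reaction energy of 68.5 kcal/mol in electronic energy between the minima at the two ends of the path at M06-2X/def2-TZVP//B3LYP-D3(BJ)/def2-SVP in the gas phase.

The verdicts can now be taken item by item. On the position of the saddle point, the blind forecast that the transition state would be late holds: the saddle point is late. For the new bond, the blind forecast of 1.78 Å for O2-N1 at the transition state came out 0.03 Å too short, which counts as a hit. For the old bond, the forecast of 1.98 Å for C7-O2 came out 0.14 Å too long, which counts as a hit. On the energy, the blind forecast of 62.0 kcal/mol for the barrier in electronic energy above the minimum at the reactant end of the path at M06-2X/def2-TZVP//B3LYP-D3(BJ)/def2-SVP in the gas phase came out 26.6 kcal/mol too low.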